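In `CC(C)O/[CH:6]=[CH:3]/[CH2:9][O:8][C:4](C)=[NH:7]>>CC(C)O[C@H:6]([NH:7][C:4](C)=[O:8])[CH:3]=[CH2:9]`, N7-C6 forms. O8-C9 breaks. The step drawn here, read from left to right, is a [3,3]-sigmatropic rearrangement of an allylic imidate to an amide (the Overman type). The reactant is an imidate: C4 carries a methyl group, a single bond to O8 and a double bond to N7, and N7 bears one hydrogen. O8 is attached to the methylene carbon C9, which is joined to C3 of the alkene C3-C6. That alkene is drawn trans, with an isopropoxy group on C6 and one hydrogen each on C3 and C6. On the way to the amide, C4-O8 rises to a double bond and N7-C4 drops to a single bond. In the same step, C9-C3 rises to a double bond and C3-C6 drops to a single bond, so C9 becomes the methylene end of a vinyl group on C6. In the product, C6 is a stereocentre, drawn with four different partners: hydrogen, the isopropoxy oxygen, N7 and C3. At the saddle point, the reacting atoms form a ring of six atoms, a chair. Barriers are told in electronic energy, at B3LYP-D3(BJ)/def2-SVP; the zero of every barrier is the reactant at its lowest located minimum; the geometries are those optimised in the gas phase, and a solvent model enters by single-point energies on them. The barrier of this step is 31.7 kcal/mol in the gas phase, 29.4 kcal/mol in a conductor-like polarizable continuum model of acetonitrile, a shift of -2.3 kcal/mol with the change of medium. Across the 395 steps counted in this class, the shifts centre on a median of -1.9 kcal/mol, with eight of ten inside -3.3 kcal/mol to -0.4 kcal/mol; this step, itself counted, lies within that span. Should a further step of the class come up, its barrier in the gas phase less 1.9 kcal/mol stands for the one in the conductor-like model of acetonitrile; the margin that goes with the estimate is 1.5 kcal/mol, the farthest that the span runs from its median; the margin is on the shift alone, not on how true the continuum model is; more than half of the median shift is margin here (1.5 kcal/mol of 1.9 kcal/mol): the direction carries to a further step, the size much less so. With this step's own numbers the rule reads 31.7 kcal/mol less 1.9 kcal/mol, or 29.8 kcal/mol; the barrier computed in the conductor-like model of acetonitrile is 29.4 kcal/mol, and that leaves 0.4 kcal/mol, inside the margin; had nothing been taken off, 2.3 kcal/mol would lie between the two.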